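`FC(F)(F)c1ccc([N:3]=[N+:6]=[N-:9])cc1.C/[CH:4]=[CH:1]\OC(F)(F)F`

The question is what changing the group on N3 from 4-(trifluoromethyl)phenyl to trimethylsilyl does to the barrier of this azide cycloaddition and to its transition state.

As drawn, the 4-(trifluoromethyl)phenyl member runs `FC(F)(F)c1ccc([N:3]=[N+:6]=[N-:9])cc1.C/[CH:4]=[CH:1]\OC(F)(F)F>>C[C@@H:4]1[N:9]=[N:6][N:3](c2ccc(C(F)(F)F)cc2)[C@@H:1]1OC(F)(F)F`, and the trimethylsilyl member runs `C[Si](C)(C)[N:3]=[N+:6]=[N-:9].C/[CH:4]=[CH:1]\OC(F)(F)F>>C[Si](C)(C)[N:3]1[N:6]=[N:9][C@H:4](C)[C@@H:1]1OC(F)(F)F`. Both share the alkene `C/[CH:4]=[CH:1]\OC(F)(F)F`, with the trifluoromethoxy group on C1 and the methyl group on C4. The varied group is bonded directly to N3, an atom that gains a bond. N3-C1 forms at one end of the azide, N9-C4 forms at the other, and C1-C4 and N3-N6 each drop to a single bond. The five atoms N3, N6, N9, C4 and C1 close into a ring, and the varied group stays on that ring as a substituent on N3.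

The forecaster reasoned that the alkene would be electron-rich at C4. It thought the filled orbital of the alkene would meet the empty orbital of the azide. The forecaster argued that whatever lowers that empty orbital should lower the barrier. It expected the para trifluoromethyl group to pull density out of the ring and make the aryl azide a better acceptor. The forecaster judged that silicon would donate toward nitrogen and make the silyl azide a poorer acceptor. It also thought the silyl group would offer no pi system to spread developing charge. The forecaster expected the 4-(trifluoromethyl)phenyl member to have the lower barrier, and it guessed the size of the gap.

The level is ωB97M-V/def2-TZVP//B3LYP-D3(BJ)/def2-SVP in the gas phase, the energies are given in electronic energy and a barrier is counted from the separated molecules, unless something else is named. The blind forecast that the 4-(trifluoromethyl)phenyl member would have the lower barrier holds: the barrier in electronic energy above the separated molecules at ωB97M-V/def2-TZVP//B3LYP-D3(BJ)/def2-SVP in the gas phase for the 4-(trifluoromethyl)phenyl member, 21.1 kcal/mol, is lower than that for the trimethylsilyl member, 23.6 kcal/mol. As for the size of the gap, the blind forecast of 3.0 kcal/mol for the gap by which the 4-(trifluoromethyl)phenyl member would lie below the other, both barriers taken in electronic energy above the separated molecules at ωB97M-V/def2-TZVP//B3LYP-D3(BJ)/def2-SVP in the gas phase, came out 0.5 kcal/mol too large, which counts as a hit. In the calculation, the barrier in electronic energy above the separated molecules at ωB97M-V/def2-TZVP//B3LYP-D3(BJ)/def2-SVP in the gas phase of the 4-(trifluoromethyl)phenyl member lies 2.5 kcal/mol below that of the trimethylsilyl member. The barrier in electronic energy above the separated molecules at B3LYP-D3(BJ)/def2-SVP in the gas phase for the 4-(trifluoromethyl)phenyl member, 14.4 kcal/mol, is lower than that for the trimethylsilyl member, 16.8 kcal/mol.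

Next come the two transition states. By bond order is meant the Wiberg bond order in the IAO basis, by charge the IAO charge, at B3LYP-D3(BJ)/def2-SVP. The transition state is early in both members. The two members are about the same in the mean share of their change in bond order that the two forming bonds have made, the charge on C1 and the charge on C4, all at the transition state.

The varied group stands on N3, and N3-C1 is the forming bond to take up now. At that nitrogen, the charge on N3 at the transition state of the trimethylsilyl member, -0.43 e, is more negative than that at the transition state of the 4-(trifluoromethyl)phenyl member, -0.19 e. The two forming bonds can then be set against each other for evenness. The synchronicity at the transition state of the 4-(trifluoromethyl)phenyl member, 0.84, is smaller than that at the transition state of the trimethylsilyl member, 0.94. Where the step ends is the next point, with the five-membered ring closed in each product. The reaction energy in electronic energy between the separate, relaxed molecules of the two sides at ωB97M-V/def2-TZVP//B3LYP-D3(BJ)/def2-SVP in the gas phase for the trimethylsilyl member, -29.3 kcal/mol, is higher than that for the 4-(trifluoromethyl)phenyl member, -33.5 kcal/mol.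

Back at the transition state, the terminal nitrogen N9 is the atom to look at, the end of the azide where N9-C4 forms. At N9, the charge on N9 at the transition state of the 4-(trifluoromethyl)phenyl member, -0.15 e, is more positive than that at the transition state of the trimethylsilyl member, -0.20 e.

Does the charge on N9 at the transition state go along with the barrier here?

In this pair the lower barrier in electronic energy above the separated molecules at ωB97M-V/def2-TZVP//B3LYP-D3(BJ)/def2-SVP in the gas phase goes with the less negative charge on N9 at the transition state.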